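The forecaster could see the structures and the bonds that change: `C=[CH2:2].N[N:1](O)[CH:4]=O>>C=[CH:2][CH:4]=O.N[NH:1]O`. It could see no energy, no length and no charge of the calculation.

What can be read off the drawing? Here partner A is `C=[CH2:2]`, which bears C2 and H2, and partner B is `N[N:1](O)[CH:4]=O`, which bears N1 and C4. C2 is a carbon of the double bond and carries H2. N1 bears an amino group, a hydroxy group and the formyl group, whose carbon is C4. Two bonds form, C4-C2 and N1-H2, and two break, C2-H2 and N1-C4. C4 moves from N1 to C2 while H2 moves from C2 to N1. The reacting atoms C2, H2, N1 and C4 form a ring of four atoms at the transition state.

How hard should such an exchange be? The forecaster reasoned that four-center transfers are intrinsically difficult. It reasoned that orbitals would overlap badly in so small a ring. H2 would have to pass between carbon and nitrogen as the carbonyl carbon would swing from one to the other. The forecaster thought that the cyclic array would gain no special stabilization. The C2-H2 bond was expected to be tightly held on its trigonal carbon. The double bond was expected to offer only modest help, as it would stand outside the exchange. The forecaster judged that the amino and hydroxy groups would make N1 a reasonable acceptor for the hydrogen. The carbonyl on C4 was expected to ease matters a little as N1-C4 stretches. From these points the forecaster inferred a single figure for the barrier.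

What should the saddle point look like? The forecaster reasoned that a carbon-carbon and a nitrogen-hydrogen bond would pay for a vinylic carbon-hydrogen and a nitrogen-carbon bond. It concluded that the exchange would be roughly balanced. By that count of bonds the transition state should stand central. The forecaster also guessed one distance for the forming C4-C2 bond and one for the stretched N1-C4 bond.

How high is the climb in the calculation? The level is ωB97M-V/def2-TZVP//B3LYP-D3(BJ)/def2-SVP in the gas phase and the energies are given in electronic energy, unless something else is named; a barrier is counted from the separated molecules. A first look splits the cost between the two molecules: the 28.9 kcal/mol of electronic energy to distort partner A, the 30.9 kcal/mol of electronic energy to distort partner B and the electronic interaction energy of 1.5 kcal/mol between them add up to the barrier of 61.3 kcal/mol in electronic energy above the separated molecules at B3LYP-D3(BJ)/def2-SVP in the gas phase. Of the two distortions, the electronic distortion energy of partner B at B3LYP-D3(BJ)/def2-SVP in the gas phase, 30.9 kcal/mol, is larger than that of partner A, 28.9 kcal/mol. For the step as a whole the calculation gives a barrier of 65.7 kcal/mol in electronic energy above the separated molecules at ωB97M-V/def2-TZVP//B3LYP-D3(BJ)/def2-SVP in the gas phase. The blind forecast of 70.0 kcal/mol for the barrier in electronic energy above the separated molecules at ωB97M-V/def2-TZVP//B3LYP-D3(BJ)/def2-SVP in the gas phase came out 4.3 kcal/mol too high.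

Where does C4 stand at the saddle point? The new bond shows a C4-C2 distance of 1.47 Å at the product end of the path and a C4-C2 distance of 1.87 Å at the transition state. The forecast of 2.05 Å for C4-C2 came out 0.18 Å too long.

And how far has C4 moved from N1? The breaking bond shows an N1-C4 distance of 1.36 Å at the reactant end of the path and an N1-C4 distance of 1.60 Å at the transition state. The forecast of 1.85 Å for N1-C4 came out 0.25 Å too long.

What of the hydrogen in the middle of the ring? Its bond to C2 shows a C2-H2 distance of 1.09 Å at the reactant end of the path and a C2-H2 distance of 1.37 Å at the transition state. Its bond to N1 shows an N1-H2 distance of 1.33 Å and an N1-H2 distance of 1.02 Å at the product end of the path.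

Which way does charge run between the two molecules? Bond orders are Wiberg bond orders in the IAO basis and charges are IAO charges, at B3LYP-D3(BJ)/def2-SVP. At the saddle point, partner A has given up 0.14 e of charge at the transition state, and partner B has taken up 0.14 e of charge at the transition state. On the atoms of the breaking carbon-hydrogen bond, the calculation has a charge of 0.14 e on H2 at the reactant end of the path and a charge of 0.27 e on H2 at the transition state, then a charge of -0.27 e on C2 at the reactant end of the path and a charge of -0.32 e on C2 at the transition state. Among the frontier orbitals, the gap from the HOMO of partner B to the LUMO of partner A at B3LYP-D3(BJ)/def2-SVP, 6.7 eV, is smaller than the gap from the HOMO of partner A to the LUMO of partner B at B3LYP-D3(BJ)/def2-SVP, 7.5 eV.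

How far has each bond come at the top of the climb? The two new bonds carry a bond order of 0.53 for C4-C2 at the transition state and a bond order of 0.39 for N1-H2. For the two old ones, the bond order of N1-C4 at the transition state, 0.76, is larger than that of C2-H2, 0.40. Measured against their whole change, C4-C2 has made 49% of its change in bond order at the transition state, and N1-H2 has made 43% of its change in bond order. On the side of the bonds that break, C2-H2 has made 58% of its change in bond order, and N1-C4 has made 38% of its change in bond order. On average the four forming and breaking bonds stand at 47% of their change in bond order. The path runs in one stage. The blind forecast that the transition state would be central holds: the saddle point is central.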